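What happens, bond by bond, when this amine meets this alkyl fluoride, and how high is the barrier?

Good question, so let us go slowly and start with what the drawings show. In `CCC(=O)C[N:9](C)C`, N9 carries two methyl groups and a methylene group, and that methylene is joined to a ketone carbonyl. In `C[CH2:1][F:7]`, C1 carries a methyl group and F7. The step as drawn is `CCC(=O)C[N:9](C)C.C[CH2:1][F:7]>>CCC(=O)C[N+:9](C)(C)[CH2:1]C.[F-:7]`. Two bonds are involved: N9-C1 forms and C1-F7 breaks, which leaves N9 with a positive charge and F7 as fluoride. The step drawn here, read from left to right, is a Menshutkin reaction (an amine with an alkyl halide).

A blind forecaster reasoned from these structures alone. It reasoned that the ketone would pull electron density away from N9 and blunt it as a nucleophile. The forecaster judged fluoride a poor leaving group. It concluded that a moderate nucleophile and a poor leaving group would set the height of the barrier. The forecaster expected that the geometry would need to be pushed past the midpoint before F7 could leave, so the transition state should be late. It reasoned that N9-C1 would move before C1-F7. The forecaster pictured a single coupled stage through one saddle.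

Now let us turn to what the calculation finds, and fix our terms. The level is B3LYP-D3(BJ)/ma-def2-SVP (with p functions on hydrogen) in a conductor-like polarizable continuum model of acetonitrile and the energies are given in electronic energy, unless something else is named; a barrier is counted from the complex of the two partners; the geometries were optimised in that medium too. By bond order is meant the Wiberg bond order in the IAO basis, by charge the IAO charge.

Take C1 and its distances to N9 and F7: at 2% of the stretch of the path in which the bonds change the electronic energy at B3LYP-D3(BJ)/ma-def2-SVP (with p functions on hydrogen) in a conductor-like polarizable continuum model of acetonitrile is 7.4 kcal/mol above the complex of the two partners, with N9-C1 at 2.55 Å (bond order 0.05), C1-F7 at 1.48 Å (0.77).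

Where does the transition state lie? The transition state comes at 48% of the stretch of the path in which the bonds change. The blind forecast that the transition state would be late does not hold: judged by how far the bond changes have come at the transition state, 51% on average (under 40% early, over 60% late), the transition state is central; the per cent of the stretch says where it lies on the way, which is another measure.

Your second concern was the height of the saddle. The calculation gives a 28.5 kcal/mol barrier in electronic energy above the complex of the two partners at ωB97M-V/def2-TZVP//B3LYP-D3(BJ)/ma-def2-SVP (with p functions on hydrogen) in a conductor-like polarizable continuum model of acetonitrile. Right beside it stands a 22.3 kcal/mol barrier in electronic energy above the complex of the two partners at B3LYP-D3(BJ)/ma-def2-SVP (with p functions on hydrogen) in a conductor-like polarizable continuum model of acetonitrile. The blind forecast of 31.0 kcal/mol for the barrier in electronic energy above the complex of the two partners at B3LYP-D3(BJ)/ma-def2-SVP (with p functions on hydrogen) in a conductor-like polarizable continuum model of acetonitrile came out 8.7 kcal/mol too high.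

Do N9-C1 and C1-F7 change together or one after the other? N9-C1 reaches half of its change at 55% of the stretch of the path in which the bonds change, and C1-F7 reaches half of its change at 41% of that stretch. The blind forecast that N9-C1 would change before C1-F7 along the path is one that the numbers lean against: they put C1-F7 ahead, though not by enough on every measure for a firm call. As for the shape of the path, the forecast that the path would run in one stage holds: along the path the bonds change in one stage.

Now return to C1 and its distances to N9 and F7: at 77% of the stretch of the path in which the bonds change the electronic energy at B3LYP-D3(BJ)/ma-def2-SVP (with p functions on hydrogen) in a conductor-like polarizable continuum model of acetonitrile is 15.6 kcal/mol above the complex of the two partners, with N9-C1 at 1.86 Å (bond order 0.67), C1-F7 at 2.23 Å (0.11). The point at 77% of that stretch is not the path's end: its energy stands 21.0 kcal/mol above the minimum at the product end of the path. The step has a -5.4 kcal/mol reaction energy in electronic energy between the minima at the two ends of the path at B3LYP-D3(BJ)/ma-def2-SVP (with p functions on hydrogen) in a conductor-like polarizable continuum model of acetonitrile.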